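`[CH:6]#[N+:4][CH2-:1].NC(=O)[CH:8]=[CH2:7]`

Two bonds have to be made, C6-C8 and C1-C7, in `[CH:6]#[N+:4][CH2-:1].NC(=O)[CH:8]=[CH2:7]>>NC(=O)[C@@H:8]1[CH:6]=[N:4][CH2:1][CH2:7]1`.

The step drawn here, read from left to right, is a 1,3-dipolar cycloaddition of a nitrile ylide to an alkene.

What are the two molecules on the left? The nitrile ylide `[CH:6]#[N+:4][CH2-:1]` is a chain of three heavy atoms: C6, bearing one hydrogen, is triple-bonded to N4, which carries a positive charge, and N4 is joined to C1, a methylene end with a negative charge. The alkene `[CH2:7]=[CH:8]C(N)=O` has its double bond between C8 and C7; C7 is a terminal methylene carbon, and C8 bears one hydrogen and a primary amide group.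

Which ends meet? C6 bonds to the amide-bearing C8, and the methylene end C1 bonds to the methylene end C7.

What stands on the right? One molecule, `NC(=O)[C@@H:8]1[CH:6]=[N:4][CH2:1][CH2:7]1`, a five-membered ring of C8, C6, N4, C1 and C7, with C8 a stereocentre as drawn.

What has gone? C8-C7 drops to a single bond. The triple bond at C6 stands as a double bond to N4 in the product, and the two formal charges of the ylide are absent from it. No pair of atoms loses its bond altogether.

In this class two molecules become one; a reaction energy here is the product side's energy less the reactant side's, taken between the separate, relaxed molecules of the two sides; the geometries, the harmonic frequencies and the energies all come from one level, B3LYP-D3(BJ)/def2-SVP in the gas phase.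

The electronic reaction energy of this step, -69.8 kcal/mol, becomes -63.3 kcal/mol with zero-point energy: the correction amounts to +6.5 kcal/mol.

The correction is a change in zero-point energy, the energy that every vibration keeps even at absolute zero: one molecule made from two has more vibrations than the two had together.

Across all classes, over 22,029 computed steps in which two molecules become one (none larger than 28 non-hydrogen atoms), the correction has a median of +4.5 kcal/mol, and four in five lie between +3.4 kcal/mol and +5.6 kcal/mol; without a class to go by, the estimate is the electronic reaction energy plus 4.5 kcal/mol, give or take 1.1 kcal/mol. That count is mostly of cycloadditions, though, and a whole class of any kind can lie outside its margin.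

In this one class 262 steps are counted: median correction +6.1 kcal/mol, four fifths of them between +5.6 kcal/mol and +6.6 kcal/mol; this step's own correction lies inside that range.

The finer rule puts the reaction energy with zero-point energy of a further step of the class at its electronic reaction energy plus 6.1 kcal/mol, margin 0.5 kcal/mol, as far as that range reaches from the median; a margin here is on the correction alone, not on the reaction energy's own accuracy.

Here the rule by the count of molecules yields -65.3 kcal/mol and the calculation -63.3 kcal/mol: a gap of 2.0 kcal/mol, outside that rule's margin of 1.1 kcal/mol.

With the class's median instead, -69.8 kcal/mol plus 6.1 kcal/mol makes -63.7 kcal/mol, 0.4 kcal/mol away from the computed -63.3 kcal/mol, inside the class's margin of 0.5 kcal/mol; here the class's rule comes nearer.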